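`CCC/[CH:3]=[CH:2]\C.C[C:7](=[O:9])[O:6][OH:8]>>CCC[C@H:3]1[C@@H:2](C)[O:8]1.C[C:7]([OH:9])=[O:6]`

`C[Si](C)(C)/[CH:3]=[CH:2]\C.C[C:7](=[O:9])[O:6][OH:8]>>C[Si](C)(C)[C@H:3]1[C@@H:2](C)[O:8]1.C[C:7]([OH:9])=[O:6]`

The two reactions drawn here belong to one class: read from left to right, each is an epoxidation of an alkene by a peracid (the Prilezhaev reaction).

What stays the same in the propyl member and the trimethylsilyl member is the oxidant, peracetic acid, and the reacting core of the alkene: a carbon-carbon double bond, C2-C3, with a methyl group on C2 and one hydrogen on each of the two carbons. In the peracid, C7 carries a methyl group, a double-bonded O9 and a single-bonded O6; O6 is joined to O8, and O8 bears H8. Both members are drawn with one set of bond changes. C2-O8 and C3-O8 form, and O8-O6 breaks. O8-H8 breaks and H8-O9 forms. C2-C3 drops to a single bond, C7-O9 drops to a single bond, and O6-C7 rises to a double bond. One group is changed, and it stands directly on C3, an atom that gains a bond. There the propyl member carries a three-carbon chain, attached through its end carbon, and the trimethylsilyl member carries a silicon atom with three methyl groups, attached through silicon. Each member gives an epoxide, a three-membered ring of C2, C3 and O8 that keeps the methyl group on C2 and the changed group on C3, along with acetic acid, in which C7 bears a double-bonded O6 and a hydroxyl group made of O9 and the former H8.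

Both levels use one set of geometries, optimised at B3LYP-D3(BJ)/def2-SVP; the numbers compared are electronic energies in the gas phase; the two barriers have the same kind of zero: the separated molecules; at 1.0 kcal/mol or less a gap counts as too close to call. The propyl member comes to a barrier of 24.9 kcal/mol at M06-2X/def2-TZVP, the trimethylsilyl member to one of 26.1 kcal/mol, a gap of 1.2 kcal/mol with the propyl member as the lower. The propyl member's barrier stands at 21.0 kcal/mol and the trimethylsilyl member's at 21.8 kcal/mol at ωB97M-V/def2-TZVP; with 0.8 kcal/mol between the two, the barriers are too close to call. With the change of level the propyl member's barrier moves by -3.9 kcal/mol and the trimethylsilyl member's by -4.3 kcal/mol; taken as the trimethylsilyl member's barrier less the propyl member's, the gap is +1.2 kcal/mol at M06-2X/def2-TZVP and +0.8 kcal/mol at ωB97M-V/def2-TZVP, a move of 0.4 kcal/mol. With 570 pairs of 412 reactions of this class counted, barriers move by 4.1 kcal/mol in the median, gaps by 0.2 kcal/mol, each taken without its sign; in eight of ten pairs the gap moves by 0.5 kcal/mol at most; where the gap is called at M06-2X/def2-TZVP, in 443 pairs, the order holds at ωB97M-V/def2-TZVP in 422, turns in none and is too close to call in 21; the count takes in this pair too. With a further pair of the class in view, take the gap at M06-2X/def2-TZVP as the estimate of the gap at ωB97M-V/def2-TZVP, usually to within 0.5 kcal/mol; against a gap's 0.2 kcal/mol, a barrier's own median move is 4.1 kcal/mol: twice as much or more; these numbers leave aside how near either level comes to the truth. This pair's own move of the gap, 0.4 kcal/mol, lies within the 0.5 kcal/mol that covers eight cases of ten; the order of the two is called at M06-2X/def2-TZVP and too close to call at ωB97M-V/def2-TZVP.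

How often such an estimate holds was counted on some computed cases of the class; for further cases it may hold less often.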